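What can be read off the drawing before any number is asked for? The reactant `C=[C:3]([C:7](C)=O)[NH:8]/[C:9](C)=[N:1]\[H]` has an alkene carbon C3 that carries a terminal methylene group, the acetyl carbon C7 and the nitrogen N8. N8 bears one hydrogen and is joined to C9, a carbon that carries a methyl group and is double-bonded to N1. N1 holds the hydrogen H1. C7 has its own methyl group and its carbonyl oxygen.

The products are `C[CH:7]=O`, `C[C:9]#[N:1]` and `C=[C:3]=[NH:8]`. To get there, C7-H1 forms, while N1-H1 breaks, N8-C9 breaks and C7-C3 breaks. The atoms N1, C9, N8, C3, C7 and H1 make up a ring of six atoms at the transition state.

What would one expect from this alone? The forecaster reasoned that a cyclic shift of electrons around such a ring could pass through a single transition state, so the path should run in one stage. It thought that a carbonyl carbon would accept a hydrogen only reluctantly. The forecaster argued that C7 could take up H1 only once its link to C3 had stretched, so it expected C7-C3 to change before N1-H1. The forecaster judged that the bond breaking would outweigh the bond making, and it expected the barrier to be high for that. It expected the energetic cumulated product to add to the height. It expected the transition state to sit in the middle of the path, with the hydrogen partly moved and the breaking bonds partly cut.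

Two conventions have to be fixed before anything is checked. For the energies, what follows is electronic energy at B3LYP-D3(BJ)/def2-SVP in the gas phase wherever nothing else is named, with each barrier counted from the minimum at the reactant end of the path. For the bonds, by bond order is meant the Wiberg bond order in the IAO basis.

Where do the four bonds stand at a point on the way up, and what does that point cost? In the calculation, 26% into the stretch of the path in which the bonds change, the electronic energy at B3LYP-D3(BJ)/def2-SVP in the gas phase stands at 54.7 kcal/mol above the minimum at the reactant end of the path; C7-H1 is 1.86 Å long (bond order 0.05), N1-H1 is 1.02 Å long (0.84), N8-C9 is 1.89 Å long (0.71), C7-C3 is 1.73 Å long (0.83).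

The next thing to know is where the top of the path lies. The computed path answers that the transition state lies at 54% of the stretch of the path in which the bonds change. On the position, the blind forecast that the transition state would be central holds: judged by how far the bond changes have come, the transition state is central.

How are the two heavy-atom bonds and the hydrogen placed beyond the top? Look at H1 between N1 and C7, and at the two gaps on either side of the C3 and N8 pair: 75% into the stretch of the path in which the bonds change, the electronic energy at B3LYP-D3(BJ)/def2-SVP in the gas phase stands at 73.9 kcal/mol above the minimum at the reactant end of the path; C7-H1 is 1.12 Å long (bond order 0.77), N1-H1 is 1.73 Å long (0.09), N8-C9 is 2.24 Å long (0.10), C7-C3 is 2.24 Å long (0.10).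

Does the path show any pause between these points? The blind forecast that the path would run in one stage holds: the path has a single stage.

Which bond goes when? Four midpoints can be quoted. For the two heavy-atom bonds, N8-C9 is half changed at 42% of the stretch of the path in which the bonds change, and C7-C3 is half changed at 50% of that stretch. For the hydrogen, N1-H1 is half changed at 52% of that stretch, and C7-H1 is half changed at 55% of that stretch. As to the sequence, the blind forecast that C7-C3 would change before N1-H1 along the path stays open: the calculation does not settle it.

How high is the top itself? The saddle point stands for a barrier of 90.3 kcal/mol in electronic energy above the minimum at the reactant end of the path at B3LYP-D3(BJ)/def2-SVP in the gas phase. A second treatment of the same geometries yields a barrier of 95.0 kcal/mol in electronic energy above the minimum at the reactant end of the path at ωB97M-V/def2-TZVP//B3LYP-D3(BJ)/def2-SVP in the gas phase. Regarding the height, the blind forecast of 44.0 kcal/mol for the barrier in electronic energy above the minimum at the reactant end of the path at B3LYP-D3(BJ)/def2-SVP in the gas phase came out 46.3 kcal/mol too low.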